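How can one saddle point have several barriers, and which one is meant for this step?

In `Fc1cc(F)cc(-c2ccc[c:4]([N+:7]#[C-:1])c2)c1>>Fc1cc(F)cc(-c2ccc[c:4]([C:1]#[N:7])c2)c1` one bond has to be made and one broken: C4-C1 forms and C4-N7 breaks. On the left, the ring carbon C4 carries N7, and N7 carries C1 at the end of the group, with a formal plus charge on N7 and a formal minus charge on C1. On the right, C4 carries C1, N7 is the end atom, and neither atom has a formal charge. The second ring, with its two fluorine atoms, appears unchanged on both sides.

The step drawn here, read from left to right, is a rearrangement of an isocyanide to a nitrile.

Between the two drawn molecules lies one saddle point, and a barrier is the energy gap between that saddle point and a chosen zero. Several questions are therefore open. How high is the saddle point? From which minimum is it counted? How far does the number move when the energy is evaluated differently on the same geometries? And what does a continuum solvent do to it?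

Let us fix the convention: barriers are counted from the reactant at its lowest located minimum; unless something else is named they are given in electronic energy, in the gas phase, at ωB97M-V/def2-TZVP//B3LYP-D3(BJ)/def2-SVP. For this rearrangement the calculation finds a barrier in electronic energy above the reactant at its lowest located minimum at ωB97M-V/def2-TZVP//B3LYP-D3(BJ)/def2-SVP in the gas phase that comes to 37.1 kcal/mol.

Only one molecule takes part, so there are no two partners to count from. Two minima can still serve as the zero: the reactant at its lowest located minimum, and the minimum that the path itself reaches at its reactant end. On that second count the step shows a barrier in electronic energy above the minimum at the reactant end of the path at ωB97M-V/def2-TZVP//B3LYP-D3(BJ)/def2-SVP in the gas phase that comes to 37.1 kcal/mol.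

Now keep the geometries and change only how the energy is evaluated. With the saddle point and the minima on both sides kept as optimised at B3LYP-D3(BJ)/def2-SVP, the barrier in electronic energy above the reactant at its lowest located minimum in the gas phase comes to 42.2 kcal/mol at B3LYP-D3(BJ)/def2-SVP, 39.3 kcal/mol at B3LYP-D3(BJ)/def2-TZVP, 37.3 kcal/mol at M06-2X/6-311+G(d,p), 38.0 kcal/mol at M06-2X/def2-TZVP and 37.1 kcal/mol at ωB97M-V/def2-TZVP.

Each of these entries can also be read as a shift against the level of the geometry itself. To begin, set against B3LYP-D3(BJ)/def2-SVP, B3LYP-D3(BJ)/def2-TZVP//B3LYP-D3(BJ)/def2-SVP lowers the barrier, counted from the reactant at its lowest located minimum, by 2.8 kcal/mol, both in electronic energy in the gas phase. Next, set against B3LYP-D3(BJ)/def2-SVP, M06-2X/6-311+G(d,p)//B3LYP-D3(BJ)/def2-SVP lowers the barrier, counted from the reactant at its lowest located minimum, by 4.8 kcal/mol, both in electronic energy in the gas phase. Then, set against B3LYP-D3(BJ)/def2-SVP, M06-2X/def2-TZVP//B3LYP-D3(BJ)/def2-SVP lowers the barrier, counted from the reactant at its lowest located minimum, by 4.2 kcal/mol, both in electronic energy in the gas phase.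

The remaining setting is the medium, with two solvents and two continuum models for each. For the one solvent, going from the gas phase to a conductor-like polarizable continuum model of acetonitrile at B3LYP-D3(BJ)/def2-SVP, in electronic energy, moves the barrier, counted from the reactant at its lowest located minimum, by 0.3 kcal/mol, which counts as about the same, and going from the gas phase to the SMD (solvation model based on density) continuum model of acetonitrile at B3LYP-D3(BJ)/def2-SVP, in electronic energy, moves the barrier, counted from the reactant at its lowest located minimum, by 0.5 kcal/mol, which counts as about the same. For the other, going from the gas phase to a conductor-like polarizable continuum model of toluene at B3LYP-D3(BJ)/def2-SVP, in electronic energy, moves the barrier, counted from the reactant at its lowest located minimum, by 0.2 kcal/mol, which counts as about the same, and going from the gas phase to the SMD (solvation model based on density) continuum model of toluene at B3LYP-D3(BJ)/def2-SVP, in electronic energy, moves the barrier, counted from the reactant at its lowest located minimum, by 0.3 kcal/mol, which counts as about the same.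

Where does the step lead? It ends at `N#Cc1cccc(-c2cc(F)cc(F)c2)c1`, and the calculation has a reaction energy in electronic energy between the minima at the two ends of the path at B3LYP-D3(BJ)/def2-SVP in the gas phase that comes to -19.1 kcal/mol beside a reaction energy in electronic energy between the minima at the two ends of the path at ωB97M-V/def2-TZVP//B3LYP-D3(BJ)/def2-SVP in the gas phase that comes to -19.6 kcal/mol.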